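`C[Si-:7](C)[S@H+:3]C1(c2ccccc2Cl)CC1`

What is the barrier of the step below, given that one saddle point can be quoted as several different numbers?

The bonds to be made and broken are Si7-H3 and S3-H3, in the reaction `C[Si-:7](C)[S@H+:3]C1(c2ccccc2Cl)CC1>>C[SiH:7](C)[S:3]C1(c2ccccc2Cl)CC1`. Read from left to right, Si7-H3 forms and S3-H3 breaks. On the left, H3 is bonded to S3, which bears a formal positive charge, and Si7 bears a formal negative charge and two methyl groups. On the right, the former H3 is bonded to Si7 and both formal charges are gone. Si7 and S3 are joined on both sides of the arrow. The carbon attached to S3 belongs to a three-membered ring and also carries a chlorophenyl group. The step drawn here, read from left to right, is a shift of a hydrogen from sulfur to silicon in the Lewis adduct of a silylene with a single thiol molecule, the second half of the insertion into the S-H bond, computed in the gas phase.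

Four questions are open. How high does the saddle point stand? How does that number move from one kind of energy to the next? From which starting point is it counted? Where does the step lead?

The setting, unless another is named: electronic energy, ωB97M-V/def2-TZVP//B3LYP-D3(BJ)/def2-SVP, the gas phase, with a barrier measured from the reactant at its lowest located minimum. For the first question, the calculation finds a barrier that comes to 15.7 kcal/mol in electronic energy above the reactant at its lowest located minimum at ωB97M-V/def2-TZVP//B3LYP-D3(BJ)/def2-SVP in the gas phase.

Now the kinds of energy, one at a time. Zero-point energy brings a barrier that comes to 13.6 kcal/mol in electronic energy with zero-point energy above the reactant at its lowest located minimum at ωB97M-V/def2-TZVP//B3LYP-D3(BJ)/def2-SVP in the gas phase. At the geometry level, the barrier, counted from the reactant at its lowest located minimum, falls by 2.1 kcal/mol when electronic energy with zero-point energy takes the place of electronic energy at B3LYP-D3(BJ)/def2-SVP in the gas phase. The next kind gives a barrier that comes to 13.4 kcal/mol in enthalpy above the reactant at its lowest located minimum at ωB97M-V/def2-TZVP//B3LYP-D3(BJ)/def2-SVP in the gas phase. On the same footing, the barrier, counted from the reactant at its lowest located minimum, falls by 2.3 kcal/mol when enthalpy takes the place of electronic energy at B3LYP-D3(BJ)/def2-SVP in the gas phase.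

The free energy of activation is the difference in free energy between the transition state and the reactant, each taken in its standard state at a given temperature. The harmonic treatment has a barrier that comes to 13.6 kcal/mol in free energy (harmonic, 1 atm) above the reactant at its lowest located minimum at ωB97M-V/def2-TZVP//B3LYP-D3(BJ)/def2-SVP in the gas phase. At the geometry level, the barrier, counted from the reactant at its lowest located minimum, falls by 2.1 kcal/mol when free energy (harmonic, 1 atm) takes the place of electronic energy at B3LYP-D3(BJ)/def2-SVP in the gas phase. The treatment of the low modes brings a barrier that comes to 13.6 kcal/mol in free energy (low modes after Grimme, 1 atm) above the reactant at its lowest located minimum at ωB97M-V/def2-TZVP//B3LYP-D3(BJ)/def2-SVP in the gas phase. A change of standard state brings a barrier that comes to 13.6 kcal/mol in free energy (harmonic, 1 M) above the reactant at its lowest located minimum at ωB97M-V/def2-TZVP//B3LYP-D3(BJ)/def2-SVP in the gas phase. With both changes made, the step has a barrier that comes to 13.6 kcal/mol in free energy (low modes after Grimme, 1 M) above the reactant at its lowest located minimum at ωB97M-V/def2-TZVP//B3LYP-D3(BJ)/def2-SVP in the gas phase.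

From where is all this counted? Every barrier so far shares one zero. A second starting point is available, and from it the computed path has a barrier that comes to 11.7 kcal/mol in electronic energy above the minimum at the reactant end of the path at ωB97M-V/def2-TZVP//B3LYP-D3(BJ)/def2-SVP in the gas phase.

Where does the step lead? The step has a -55.4 kcal/mol reaction energy in electronic energy between the minima at the two ends of the path at B3LYP-D3(BJ)/def2-SVP in the gas phase. It also shows a -57.7 kcal/mol reaction energy in electronic energy between the minima at the two ends of the path at ωB97M-V/def2-TZVP//B3LYP-D3(BJ)/def2-SVP in the gas phase.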